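`C[C:1](C)=[S+:7][O-:8].c1cncc(C[C:9]#[CH:6])c1`

Start with the ring in which the bonds change. Five atoms make it up: C1, S7, O8, C6 and C9. I write the step down: `C[C:1](C)=[S+:7][O-:8].c1cncc(C[C:9]#[CH:6])c1>>C[C:1]1(C)[S:7][O:8][CH:6]=[C:9]1Cc1cccnc1`. The step drawn here, read from left to right, is a 1,3-dipolar cycloaddition of a sulfine (a thiocarbonyl oxide) to an alkyne.

Now I read the left side. C1 bears two methyl groups and a double bond to S7. S7 has the formal positive charge. O8, bonded to S7, has the formal negative charge. In the other molecule, C9 and C6 share a triple bond. C6 is the end carbon and keeps its hydrogen. C9 bears a methylene group. That methylene links to a pyridine ring, at a carbon two ring bonds from the nitrogen.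

Then the right side. C1 is bonded to C9 and O8 is bonded to C6, so a ring closes through S7. Two bonds form: C1-C9 and O8-C6. C1-S7 drops to a single bond. C9-C6 is drawn triple on the left and double on the right. I trace the new ring atom by atom: C1, S7, O8, C6, C9 and back to C1. O8 stands between S7 and C6. C6 stands between O8 and C9. C1 keeps both methyl groups. The methylene with its pyridine ring stays on C9. The drawn ring on the right has five members, with oxygen and sulfur as neighbours.

I need my terms straight. Unless something else is named, an energy here is an electronic energy at B3LYP-D3(BJ)/def2-SVP in the gas phase, and a barrier is counted from the complex of the two partners. The bond orders are of Wiberg's kind, in the IAO basis and the charges are IAO charges.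

With that I walk the path from left to right. The path has a single stage.

Where does the transition state lie? The transition state comes at 38% of the stretch of the path in which the bonds change.

The atoms to look at there are C1 and C9, then O8 and C6. 38% into the stretch of the path in which the bonds change, the electronic energy at B3LYP-D3(BJ)/def2-SVP in the gas phase stands at 23.9 kcal/mol above the complex of the two partners; C1-C9 is 2.31 Å long (bond order 0.31), O8-C6 is 2.05 Å long (0.35).

How far have the bond changes come at this saddle point? Judged by how far the bond changes have come at the transition state, 32% on average (under 40% early, over 60% late), the transition state is early; the per cent of the stretch says where it lies on the way, which is another measure.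

How high is the climb? The calculation finds a barrier of 23.9 kcal/mol in electronic energy above the complex of the two partners at B3LYP-D3(BJ)/def2-SVP in the gas phase. Beside it stands a barrier of 31.7 kcal/mol in electronic energy above the complex of the two partners at ωB97M-V/def2-TZVP//B3LYP-D3(BJ)/def2-SVP in the gas phase.

On along the path I look at C1-C9 and O8-C6 again. 73% into the stretch of the path in which the bonds change, the electronic energy at B3LYP-D3(BJ)/def2-SVP in the gas phase stands at 3.0 kcal/mol below the complex of the two partners; C1-C9 is 1.93 Å long (bond order 0.78), O8-C6 is 1.65 Å long (0.85).

At 73% of that stretch the path is not yet at its end: the energy there lies 46.3 kcal/mol above the minimum at the product end of the path. The step carries a -49.3 kcal/mol reaction energy in electronic energy between the minima at the two ends of the path at B3LYP-D3(BJ)/def2-SVP in the gas phase. The def2-SVP basis is too small for the bonds of oxidised sulfur. B3LYP-D3(BJ)/def2-SVP puts this step's reaction energy too low: on the same geometries ωB97M-V/def2-TZVP gives -40.0 kcal/mol.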